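`C=C[C:7]#[N+:5][O-:9].FC(F)(F)/[N:6]=[CH:4]/c1ccccc1>>C=C[C:7]1=[N:5][O:9][C@H:4](c2ccccc2)[N:6]1C(F)(F)F`

`Br[C:7]#[N+:5][O-:9].FC(F)(F)/[N:6]=[CH:4]/c1ccccc1>>FC(F)(F)[N:6]1[C:7](Br)=[N:5][O:9][C@H:4]1c1ccccc1`

Read from left to right, both reactions drawn here are of one class: each is a 1,3-dipolar cycloaddition of a nitrile oxide to an imine.

What stays the same in both reactions is the imine partner and the nitrile oxide core. In the imine, N6 is doubly bonded to C4; N6 carries a trifluoromethyl group, and C4 carries a hydrogen and a phenyl ring. In the nitrile oxide, C7 is triply bonded to N5, and N5, with a formal positive charge, is singly bonded to O9, which has a formal negative charge. In the vinyl member and the bromo member alike, two bonds form: C7-N6 and O9-C4. The drawings show no bond breaking outright. N6-C4 drops to a single bond, and C7-N5 drops to a double bond. The one group that is changed sits on C7, an atom that gains a bond: a vinyl group in the vinyl member, a bromine atom in the bromo member. The group is attached directly to this reacting atom. Each product is a neutral five-membered ring made up of C7, N5, O9, C4 and N6, with C7 doubly bonded to N5. The trifluoromethyl group stays on N6 and the phenyl ring on C4, which is now a stereocentre. The vinyl member's product keeps its vinyl group on C7, and the bromo member's product keeps its bromine atom there.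

A barrier means, for both members, the height above the separated molecules; every barrier below is computed at B3LYP-D3(BJ)/def2-SVP in the gas phase; no lower barrier is named where the two lie within 1.0 kcal/mol; one set of geometries, from B3LYP-D3(BJ)/def2-SVP, serves both kinds of energy, and the harmonic frequencies come from there too; a zero-point-corrected energy holds the electronic energy and the zero-point energy of the harmonic vibrations.

In electronic energy the barrier is 7.2 kcal/mol for the vinyl member and 5.6 kcal/mol for the bromo member: the two lie 1.6 kcal/mol apart, and the bromo member has the lower barrier.

The vinyl member comes to a barrier of 7.7 kcal/mol in the zero-point-corrected energy, the bromo member to one of 5.9 kcal/mol: the two lie 1.8 kcal/mol apart, and the bromo member has the lower barrier.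

The vinyl member's barrier moves by +0.5 kcal/mol from electronic energy to the zero-point-corrected energy, the bromo member's by +0.3 kcal/mol; with its sign, as the bromo member's barrier less the vinyl member's, the gap reads -1.6 kcal/mol and then -1.8 kcal/mol: a move of 0.2 kcal/mol.

With 70 pairs of 61 reactions of this class counted, the sizes of the moves have these medians: 1.0 kcal/mol for a barrier, 0.4 kcal/mol for a gap; for eight of ten gaps the move is 0.7 kcal/mol or less; the order that is called in electronic energy, in 59 pairs, stands in the zero-point-corrected energy in 58, is turned round in none and is too close to call in 1; the count holds this pair too.

Should a further pair of this class come up, the gap in the zero-point-corrected energy is estimated as the gap in electronic energy, plus or minus 0.7 kcal/mol in eight cases of ten; the barriers themselves move at least twice as far: 1.0 kcal/mol in the median against 0.4 kcal/mol; these numbers are on the change of the kind of energy alone, not on how true the harmonic treatment is.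

Here the gap moves by 0.2 kcal/mol and so lies within the 0.7 kcal/mol that eight of ten keep; the pair's order holds: the bromo member has the lower barrier in electronic energy and in the zero-point-corrected energy.

How often such an estimate holds was counted on some computed cases of the class; for further cases it may hold less often.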